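Which bonds change in the step `COC(=O)[C:8]1=[C:1](C(C)=O)[C@H:11]2[CH:3]=[CH:7][C@@H:10]1[CH2:4][CH2:9]2>>COC(=O)[c:8]1[c:1](C(C)=O)[cH:11][cH:3][cH:7][cH:10]1.[CH2:4]=[CH2:9]`, and what is its reaction energy?

At the reacting atoms, C10 and C11 are bridgehead carbons with one hydrogen each, and C4 and C9 are methylene carbons; next to the bridgeheads, a methyl ester group stands on C8 and an acetyl group on C1. The step drawn here, read from left to right, is a retro-Diels-Alder loss of an alkene from a bicyclooctadiene to an arene.

The reactant is a bicyclic compound in which three two-carbon bridges run between C10 and C11: the substituted alkene C1-C8, the unsubstituted alkene C7-C3 and the saturated C4-C9. C10 and C11 are stereocentres as drawn. The product side holds two molecules. One is ethene, `[CH2:4]=[CH2:9]`, made of C4 and C9. The other is `COC(=O)[c:8]1[cH:10][cH:7][cH:3][cH:11][c:1]1C(C)=O`, a disubstituted benzene ring whose six carbons are C1, C8, C10, C7, C3 and C11.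

Two bonds break: C11-C9 and C10-C4. No bond forms between atoms that are apart in the reactant. C4-C9, a single bond in the reactant, rises to a double bond in ethene. Each bridgehead is cut from its methylene carbon and ends as a ring carbon of the benzene, and neither is a stereocentre there. C11-C1, C11-C3, C8-C10 and C10-C7 are single bonds in the reactant and gain double-bond character as bonds of the benzene ring. C1-C8 and C7-C3, drawn double in the reactant, become ring bonds of that benzene.

The level is B3LYP-D3(BJ)/def2-SVP in the gas phase, for geometries and harmonic frequencies too; for both reaction energies the reactant side's energy is taken off the product side's: a difference between the separate, relaxed molecules of the two sides; in this class one molecule becomes two. This step's reaction energy: 2.3 kcal/mol in electronic energy, -2.4 kcal/mol with zero-point energy; the correction is -4.7 kcal/mol. Zero-point energy is what vibrations hold even at absolute zero; one molecule ends as two, so some vibrations have turned into free motion, and the product side holds less zero-point energy. Leaving the class aside and counting all 8,144 computed steps in which one molecule becomes two, none larger than 24 non-hydrogen atoms, the median of the corrections is -3.8 kcal/mol and four in five fall between -5.0 kcal/mol and -2.4 kcal/mol; for a step whose class is not counted, that gives: electronic reaction energy less 3.8 kcal/mol, margin 1.4 kcal/mol. In this one class 149 steps are counted: median correction -4.4 kcal/mol, four fifths of them between -4.9 kcal/mol and -3.6 kcal/mol; this step's own correction lies inside that range. For a further step of the class: take 4.4 kcal/mol off its electronic reaction energy to obtain the one with zero-point energy; margin 0.8 kcal/mol, as far as that range reaches from the median; the margins told here describe the correction's spread, not the reaction energy's accuracy. Worked on this step, the rule by the count of molecules gives -1.5 kcal/mol; computed: -2.4 kcal/mol; 0.9 kcal/mol apart, inside the count's margin of 1.4 kcal/mol. The class's rule yields 2.3 kcal/mol less 4.4 kcal/mol, that is -2.1 kcal/mol, and leaves 0.3 kcal/mol to the computed -2.4 kcal/mol: inside the class's margin of 0.8 kcal/mol; on this step the class's rule is the closer of the two.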